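`C[C@@H:8]1[CH:5]=[C:3](Cl)[CH2:2][S:4]1(=O)=O`

One thing differs between the two structures: the group on C3, chloro in `C[C@@H]1C=C(Cl)CS1(=O)=O` and trimethylsiloxy in `C[C@@H]1C=C(O[Si](C)(C)C)CS1(=O)=O`. Writing out both reactions, the labels are the same in each. Chloro member: `C[C@@H:8]1[CH:5]=[C:3](Cl)[CH2:2][S:4]1(=O)=O>>C/[CH:8]=[CH:5]/[C:3](Cl)=[CH2:2].O=[S:4]=O`. Trimethylsiloxy member: `C[Si](C)(C)O[C:3]1=[CH:5][C@@H:8](C)[S:4](=O)(=O)[CH2:2]1>>C[Si](C)(C)O[C:3](/[CH:5]=[CH:8]/C)=[CH2:2].O=[S:4]=O`.

Reading the drawings: C8-S4 breaks and C2-S4 breaks, and the sulfur leaves as sulfur dioxide, with a diene left behind. C8-C5 rises to a double bond, C3-C2 rises to a double bond, and C5-C3 drops to a single bond. No bond to C3 breaks or forms as drawn, and the group's carbon is an end of both C3-C2 and C5-C3. Note where the group stands relative to the bonds that break: C3 is bonded to C2, which loses its bond to S4. C3 is also bonded to C5, and C5 to C8, so C8 sits two bonds away from C3.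

Open questions for myself. What does swapping the group do to the barrier? Does the swap show at C2-S4, at C8-S4, or at both? Where does the step end for each member?

Barrier first. Unless something else is named, barriers are counted from the reactant at its lowest located minimum and given in electronic energy, in the gas phase, at ωB97M-V/def2-TZVP//B3LYP-D3(BJ)/def2-SVP. Going from the trimethylsiloxy member to the chloro member raises the barrier in electronic energy above the reactant at its lowest located minimum at ωB97M-V/def2-TZVP//B3LYP-D3(BJ)/def2-SVP in the gas phase by 3.0 kcal/mol, from 29.4 kcal/mol to 32.4 kcal/mol.

Now the two transition states, bond by bond. The bond orders are of Wiberg's kind, in the IAO basis, at B3LYP-D3(BJ)/def2-SVP. Start with C2-S4, the breaking bond next to the group: the share of its change in bond order that C2-S4 has made at the transition state of the trimethylsiloxy member, 34%, is smaller than that at the transition state of the chloro member, 43%. Then C8-S4, two bonds away from C3: the share of its change in bond order that C8-S4 has made at the transition state of the trimethylsiloxy member, 60%, and that at the transition state of the chloro member, 61%, are about the same. Looking inside the silylated structure alone, at the transition state of the trimethylsiloxy member, C2-S4 is less advanced than C8-S4.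

For the pair of bonds in the chloro member, the two breaking bonds have made 52% of their change in bond order on average at the transition state of the chloro member. For the pair in the other member, the two breaking bonds have made 47% of their change in bond order on average at the transition state of the trimethylsiloxy member. How evenly do the two bonds go in each? The synchronicity at the transition state of the chloro member, 0.83, is larger than that at the transition state of the trimethylsiloxy member, 0.72. And the place of the saddle point along the path: the transition state is central in both members.

The step ends at the separated diene and sulfur dioxide. At that end, the reaction energy in electronic energy between the separate, relaxed molecules of the two sides at ωB97M-V/def2-TZVP//B3LYP-D3(BJ)/def2-SVP in the gas phase for the chloro member, 14.9 kcal/mol, is lower than that for the trimethylsiloxy member, 16.6 kcal/mol.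

One more pair of barriers to keep beside the first: the barrier in electronic energy above the reactant at its lowest located minimum at B3LYP-D3(BJ)/def2-SVP in the gas phase for the trimethylsiloxy member, 15.1 kcal/mol, is lower than that for the chloro member, 19.2 kcal/mol.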